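Reading the two sides as drawn, the left is `C/[N:9]=[C:7](\c1ccncc1)[O:8][C:3](C)=O` and the right is `C[N:9]([C:7](c1ccncc1)=[O:8])[C:3](C)=O`. As drawn, from left to right, this step is a Mumm rearrangement. On the left, C7 carries three neighbours: a pyridine ring, joined through the ring carbon opposite the ring nitrogen; O8, by a single bond; and N9, by a double bond. N9 bears a methyl group. O8 links C7 to C3, and C3 is the carbonyl carbon of an acetyl group, with a methyl group and a doubly bonded oxygen of its own. O8 and N9 share C7 as a neighbour, and C3 stands on O8, two bonds away from C7. The right-hand molecule is an imide: N9 is bonded to three carbons, namely its methyl carbon, C7 and C3. There C7 is a carbonyl carbon with O8 as its oxygen and the pyridine ring as its other substituent, and the acetyl group sits on N9. Between the two sides, N9-C3 forms and O8-C3 breaks, as C3 passes from O8 to N9. C7-O8 rises to a double bond, and C7-N9 drops to a single bond. A reaction energy is the difference between the reactant and the product, each at its lowest located minimum; both levels are run on one set of geometries, from B3LYP-D3(BJ)/def2-SVP; electronic energies in the gas phase are used throughout. The reaction energy of this step is -17.4 kcal/mol at B3LYP/def2-SVP, -18.7 kcal/mol at B3LYP-D3(BJ)/def2-SVP, a shift of -1.3 kcal/mol. For this class (147 counted steps), shifts run from -3.3 kcal/mol to -1.1 kcal/mol in eight cases of ten, with a median of -2.5 kcal/mol; this step is among those counted and lies inside that span. As to a further step of the class, the reaction energy at B3LYP-D3(BJ)/def2-SVP is estimated as the one at B3LYP/def2-SVP less 2.5 kcal/mol, usually to within 1.4 kcal/mol (how far the span above reaches from its median); what the margin covers is the shift's spread among the counted steps, not the error of either level. Worked on this step, -17.4 kcal/mol less 2.5 kcal/mol makes -19.9 kcal/mol, against -18.7 kcal/mol at B3LYP-D3(BJ)/def2-SVP, a gap of 1.2 kcal/mol, inside the margin.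

How often such an estimate holds was counted on some computed cases of the class; for further cases it may hold less often.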